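Five atoms make up the ring in which the bonds change, and the drawn reaction names them: `CC[N+:1](=[CH2:4])[O-:2].CC(C)C[C:8]#[CH:7]>>CC[N:1]1[CH2:4][C:8](CC(C)C)=[CH:7][O:2]1`. N1, O2 and C4 belong to the first molecule. C7 and C8 are the two carbons of the triple bond in the second molecule, and C8 carries the branched alkyl chain. Two bonds form, C4-C8 and O2-C7, and the product is a five-membered ring with N1 and O2 side by side.

As drawn, from left to right, this step is a 1,3-dipolar cycloaddition of a nitrone to an alkyne.

A sceptic stops at the words "the barrier". What number belongs to this saddle point? What has to be known first is which kind of energy is meant and from which zero it is counted. How far does each choice move the value, and does anyone quoting it say which choice was made?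

A convention has to be named before any value means anything: here the level is ωB97M-V/def2-TZVP//B3LYP-D3(BJ)/def2-SVP in the gas phase, energies are told in electronic energy and a barrier is measured from the separated molecules, save where something else is named. On that footing the calculation has a 15.6 kcal/mol barrier at ωB97M-V/def2-TZVP//B3LYP-D3(BJ)/def2-SVP in the gas phase, in electronic energy, above the separated molecules.

Bare electronic energy is the first kind to question. Zero-point energy is the vibrational energy that a molecule retains even in its lowest vibrational state. What does that term do here? With it comes a 16.7 kcal/mol barrier at ωB97M-V/def2-TZVP//B3LYP-D3(BJ)/def2-SVP in the gas phase, in electronic energy with zero-point energy, above the separated molecules. Enthalpy is the next kind to check, and it brings a 16.2 kcal/mol barrier at ωB97M-V/def2-TZVP//B3LYP-D3(BJ)/def2-SVP in the gas phase, in enthalpy, above the separated molecules. What of free energy? The harmonic treatment yields a 28.9 kcal/mol barrier at ωB97M-V/def2-TZVP//B3LYP-D3(BJ)/def2-SVP in the gas phase, in free energy (harmonic, 1 atm), above the separated molecules. Do the low modes matter? Treated after Grimme, they yield a 29.8 kcal/mol barrier at ωB97M-V/def2-TZVP//B3LYP-D3(BJ)/def2-SVP in the gas phase, in free energy (low modes after Grimme, 1 atm), above the separated molecules. And the standard state? The harmonic treatment on the molar scale brings a 27.0 kcal/mol barrier at ωB97M-V/def2-TZVP//B3LYP-D3(BJ)/def2-SVP in the gas phase, in free energy (harmonic, 1 M), above the separated molecules. With the low modes after Grimme, the same standard state brings a 27.9 kcal/mol barrier at ωB97M-V/def2-TZVP//B3LYP-D3(BJ)/def2-SVP in the gas phase, in free energy (low modes after Grimme, 1 M), above the separated molecules.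

Every count so far began from the separated molecules. Is that the zero to trust? The two partners also form a complex at the reactant end of the path, a minimum of its own. Counted from there, the calculation has a 21.0 kcal/mol barrier at ωB97M-V/def2-TZVP//B3LYP-D3(BJ)/def2-SVP in the gas phase, in electronic energy, above the complex of the two partners. Free energy from that complex, in the harmonic treatment on the molar scale, comes to a 25.0 kcal/mol barrier at ωB97M-V/def2-TZVP//B3LYP-D3(BJ)/def2-SVP in the gas phase, in free energy (harmonic, 1 M), above the complex of the two partners. How far apart do the two zeros lie? Counted from the complex of the two partners the barrier in electronic energy at B3LYP-D3(BJ)/def2-SVP in the gas phase is 7.3 kcal/mol higher than counted from the separated molecules. Keep basis-set superposition in mind: with a double-zeta basis, partners that sit close use each other's basis functions, so the complex and the saddle point both come out a few kcal/mol too low relative to the separated molecules.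

Where does the step lead, once the ring has closed? The path ends with a -39.5 kcal/mol reaction energy at B3LYP-D3(BJ)/def2-SVP in the gas phase, in electronic energy, between the minima at the two ends of the path. The step has a -41.1 kcal/mol reaction energy at ωB97M-V/def2-TZVP//B3LYP-D3(BJ)/def2-SVP in the gas phase, in electronic energy, between the minima at the two ends of the path.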